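What happens to the cyanate in this reaction, and how much does its barrier depend on the kind of calculation used?

Let us read the groups off the drawing: `N#Cc1ccc(/[CH:4]=[CH:6]/[CH2:7][O:3][C:8]#[N:9])cc1>>N#Cc1ccc([C@@H:4]([N:9]=[C:8]=[O:3])[CH:6]=[CH2:7])cc1`.

The step drawn here, read from left to right, is a [3,3]-sigmatropic rearrangement of an allylic cyanate or thiocyanate to an isocyanate or isothiocyanate.

On the left, C4 carries one hydrogen and a benzene ring, and that ring has a cyano group on the carbon opposite C4. The ring and its cyano group are drawn unchanged on both sides of the arrow. C4 is joined by a double bond to C6, which carries one hydrogen, and the ring on C4 and the carbon C7 on C6 stand trans across that double bond. C7 is a methylene carbon bearing O3. O3 links C7 to C8, and C8 is joined to N9 by a triple bond, so this end of the molecule is the cyanate group, with N9 as its terminal atom. Six atoms carry the changes, in the chain C4, C6, C7, O3, C8, N9, and the two ends of that chain, C4 and N9, are the pair that become bonded.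

Now the changes. N9-C4 forms, joining the nitrogen of the cyanate group to the carbon that carries the ring. O3-C7 breaks. C8-O3 rises to a double bond, and N9-C8 drops to a double bond. C7-C6 rises to a double bond, and C6-C4 drops to a single bond. New in the product is a stereocentre at C4: it now bears hydrogen, the ring, N9 of the isocyanate group and a vinyl group made of C6 and C7, and the drawing gives it one definite configuration.

Geometries from B3LYP-D3(BJ)/def2-SVP; on them electronic energies in the gas phase, barriers from the reactant at its lowest located minimum.

At M06-2X/def2-TZVP this step's barrier is 21.3 kcal/mol, at ωB97M-V/def2-TZVP 18.5 kcal/mol: a move by -2.8 kcal/mol.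

Of its class 165 steps are computed alike: for them that move has a median of -2.2 kcal/mol, and eight of ten lie between -2.8 kcal/mol and -1.1 kcal/mol: this step lies at the lower edge of that span.

In eight of ten or more of these steps the class's median, added to the barrier at M06-2X/def2-TZVP, gave the barrier at ωB97M-V/def2-TZVP to within 1.1 kcal/mol: on a next step of the class computed alike allow for that much.

Held against this step: the sum, 19.1 kcal/mol, lies 0.6 kcal/mol from the barrier at ωB97M-V/def2-TZVP, 18.5 kcal/mol: inside the allowance.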